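Student: How do the two molecules in this reaction become a ring, and how high is the climb on the way?

Tutor: Begin at the reactant end of the path, where every bond stands as drawn, and take your time over the structures: `CC(=O)[C:5]#[N+:7][N-:2]C.CCO[C:6]#[CH:3]>>CCO[c:6]1[c:5](C(C)=O)[n:7][n:2](C)[cH:3]1`. As drawn, from left to right, this step is a 1,3-dipolar cycloaddition of a nitrile imine to an alkyne.

Read the left-hand molecule atom by atom. C5 carries the acetyl group and is joined by a triple bond to N7. N7 is drawn with a plus sign, and its neighbour N2 is drawn with a minus sign and carries a methyl group. Now the right-hand molecule. C6 carries the ethoxy group and is joined by a triple bond to C3, and C3 carries a hydrogen atom.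

Next look across the arrow. The product `CCO[c:6]1[cH:3][n:2](C)[n:7][c:5]1C(C)=O` holds a five-membered ring. Around that ring the atoms run C5, N7, N2, C3, C6. Two bonds must form to close it. One is C5-C6, which joins the carbon bearing the acetyl group to the carbon bearing the ethoxy group. The other is N2-C3, which joins the nitrogen bearing the methyl group to the carbon bearing the hydrogen atom.

Now for the numbers, which need two conventions. Unless the sentence names something else, read every energy as electronic energy at B3LYP-D3(BJ)/def2-SVP in the gas phase and every barrier as measured from the complex of the two partners. Charges are IAO charges and bond orders are Wiberg bond orders in the IAO basis.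

How far apart do C5 and C6, and N2 and C3, stand at the opening of the stretch in which the bonds change? At 1% of the stretch of the path in which the bonds change, the electronic energy at B3LYP-D3(BJ)/def2-SVP in the gas phase is 8.8 kcal/mol above the complex of the two partners, with C5-C6 at 2.56 Å (bond order 0.08), N2-C3 at 2.64 Å (0.07).

Where does the transition state lie? The transition state comes at 21% of the stretch of the path in which the bonds change.

How high does it stand? The calculation has a barrier of 11.6 kcal/mol above the complex of the two partners, in electronic energy at B3LYP-D3(BJ)/def2-SVP in the gas phase. Beside it stands a barrier of 14.0 kcal/mol above the complex of the two partners, in electronic energy at ωB97M-V/def2-TZVP//B3LYP-D3(BJ)/def2-SVP in the gas phase.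

How far have the bond changes come at that saddle point? Judged by how far the bond changes have come at the transition state, 16% on average (under 40% early, over 60% late), the transition state is early; the per cent of the stretch says where it lies on the way, which is another measure. Along the path the bonds change in one stage.

Now read C5-C6 and N2-C3 once more. At 100% of the stretch of the path in which the bonds change, the electronic energy at B3LYP-D3(BJ)/def2-SVP in the gas phase is 82.5 kcal/mol below the complex of the two partners, with C5-C6 at 1.46 Å (bond order 1.19), N2-C3 at 1.46 Å (1.15). The point at 100% of that stretch is not the path's end: its energy stands 24.0 kcal/mol above the minimum at the product end of the path. The step as a whole has a reaction energy that comes to -106.5 kcal/mol between the minima at the two ends of the path, in electronic energy at B3LYP-D3(BJ)/def2-SVP in the gas phase.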